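The bonds to be made and broken are read from `COc1cccc([C:9]#[CH:4])c1.C1CO[BH:1]O1>>COc1cccc([C:9](=[CH2:4])[B:1]2OCCO2)c1`: C9-B1 and C4-H1 form, and B1-H1 breaks. The step drawn here, read from left to right, is a hydroboration of an alkyne by a free monomeric borane, boron and hydrogen adding to one side over four centres. The alkyne `[CH:4]#[C:9]c1cccc(OC)c1` is a benzene ring with two substituents in a meta relationship, a methoxy group and an ethynyl group. Within the ethynyl group, C9 is the inner carbon, bonded to the benzene ring and joined to C4 by a triple bond. C4 is the terminal carbon and carries one hydrogen. The borane `[BH:1]1OCCO1` is a five-membered ring of one boron, two oxygens and two methylene carbons, with the oxygens flanking the boron and the methylene carbons linked to each other. Its boron atom, B1, has three neighbours: the two ring oxygens and the hydrogen H1. The two alkyne carbons differ as drawn, C9 bearing the benzene ring and C4 bearing a hydrogen. B1 goes to C9, and H1 goes to C4. In the product `[CH2:4]=[C:9]([B:1]1OCCO1)c1cccc(OC)c1`, C9 bears the benzene ring and, through the new C9-B1 bond, the boron ring. C4 is a methylene end carrying the former H1 and its original hydrogen, and C9-C4 is a double bond where the alkyne had a triple bond. Both barriers are electronic energies in the gas phase, counted from the separated molecules, on geometries from B3LYP-D3(BJ)/def2-SVP. At M06-2X/def2-TZVP this step's barrier is 34.1 kcal/mol, at ωB97M-V/def2-TZVP 33.2 kcal/mol: a move by -0.9 kcal/mol. That move has a median of -0.7 kcal/mol in its class (126 steps computed alike) and runs from -1.6 kcal/mol to -0.2 kcal/mol in eight of ten: this step lies inside that span. The class moves by -0.7 kcal/mol in the median, by less than its allowance; on a single step the median may help or not; take what M06-2X/def2-TZVP gives for the barrier of a next step computed alike, add the class's median, and the result estimates the ωB97M-V/def2-TZVP barrier within an allowance of 0.9 kcal/mol: in eight of ten cases or more a counted step stayed within the allowance. Two distances for this step: 0.9 kcal/mol between its barriers at M06-2X/def2-TZVP and at ωB97M-V/def2-TZVP as they stand, 0.2 kcal/mol once the median is added (33.4 kcal/mol): the latter is within the allowance. The 126 steps counted include this step.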